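`N#C/[CH:2]=[CH:4]\[CH:6]=[CH2:8].N#C[C:7]#[CH:5]`

Look with me at the bonds, class. Two new bonds have to be made: C8-C5 forms and C2-C7 forms. Inside the diene `N#C/[CH:2]=[CH:4]\[CH:6]=[CH2:8]`, C8-C6 drops to a single bond, C4-C2 drops to a single bond, and C6-C4 rises to a double bond. In the alkyne `N#C[C:7]#[CH:5]`, the triple bond C5-C7 is drawn as a double bond in the product `N#C[C@H:2]1[CH:4]=[CH:6][CH2:8][CH:5]=[C:7]1C#N`. At the transition state the reacting atoms form a ring of six atoms. You see one cyano group on C2 and one on C7, and these two carbons become neighbours.

How high is the climb to that saddle point? And what do you mean when you say "the barrier"? You need a convention to begin with: energies are given in electronic energy at ωB97M-V/def2-TZVP//B3LYP-D3(BJ)/def2-SVP in the gas phase, unless something else is named, and a barrier is counted from the separated molecules. For this saddle point the calculation finds a barrier in electronic energy above the separated molecules at ωB97M-V/def2-TZVP//B3LYP-D3(BJ)/def2-SVP in the gas phase that comes to 24.2 kcal/mol.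

Now change the kind of energy, step by step. Zero-point energy is the vibrational energy that a molecule keeps even in its lowest quantum state. What does it do here? The answer is that going from electronic energy to electronic energy with zero-point energy at B3LYP-D3(BJ)/def2-SVP in the gas phase moves the barrier, counted from the separated molecules, by 0.9 kcal/mol, which counts as about the same. For the enthalpy, going from electronic energy to enthalpy at B3LYP-D3(BJ)/def2-SVP in the gas phase moves the barrier, counted from the separated molecules, by 0.2 kcal/mol, which counts as about the same. Then comes the free energy, where going from electronic energy to free energy (harmonic, 1 atm) at B3LYP-D3(BJ)/def2-SVP in the gas phase raises the barrier, counted from the separated molecules, by 12.2 kcal/mol. Does the treatment of the low modes matter? With it, going from electronic energy to free energy (low modes after Grimme, 1 atm) at B3LYP-D3(BJ)/def2-SVP in the gas phase raises the barrier, counted from the separated molecules, by 12.5 kcal/mol. And the standard state? You then obtain a barrier in free energy (harmonic, 1 M) above the separated molecules at ωB97M-V/def2-TZVP//B3LYP-D3(BJ)/def2-SVP in the gas phase that comes to 34.6 kcal/mol.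

Next, keep the geometries and change the level of theory. Side by side, with the saddle point and the minima on both sides kept as optimised at B3LYP-D3(BJ)/def2-SVP, the barrier in electronic energy above the separated molecules in the gas phase comes to 17.3 kcal/mol at B3LYP-D3(BJ)/def2-SVP, 22.4 kcal/mol at M06-2X/6-311+G(d,p), 17.3 kcal/mol at PBE0-D3(BJ)/def2-TZVP, 23.6 kcal/mol at ωB97X-D/6-311+G(d,p) and 24.2 kcal/mol at ωB97M-V/def2-TZVP. You can also quote each one as a shift. In the first case, set against B3LYP-D3(BJ)/def2-SVP, M06-2X/6-311+G(d,p)//B3LYP-D3(BJ)/def2-SVP raises the barrier, counted from the separated molecules, by 5.1 kcal/mol, both in electronic energy in the gas phase. In the second, set against B3LYP-D3(BJ)/def2-SVP, PBE0-D3(BJ)/def2-TZVP//B3LYP-D3(BJ)/def2-SVP moves the barrier, counted from the separated molecules, by 0.1 kcal/mol, which counts as about the same, both in electronic energy in the gas phase. In the third, set against B3LYP-D3(BJ)/def2-SVP, ωB97X-D/6-311+G(d,p)//B3LYP-D3(BJ)/def2-SVP raises the barrier, counted from the separated molecules, by 6.3 kcal/mol, both in electronic energy in the gas phase.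

What remains is the medium. For acetonitrile you have two models: going from the gas phase to a conductor-like polarizable continuum model of acetonitrile at B3LYP-D3(BJ)/def2-SVP, in electronic energy, moves the barrier, counted from the separated molecules, by 0.1 kcal/mol, which counts as about the same, and going from the gas phase to the SMD (solvation model based on density) continuum model of acetonitrile at B3LYP-D3(BJ)/def2-SVP, in electronic energy, moves the barrier, counted from the separated molecules, by 0.8 kcal/mol, which counts as about the same. For toluene the question is the same, and going from the gas phase to a conductor-like polarizable continuum model of toluene at B3LYP-D3(BJ)/def2-SVP, in electronic energy, moves the barrier, counted from the separated molecules, by 0.0 kcal/mol, which counts as about the same. With the other model of it, going from the gas phase to the SMD (solvation model based on density) continuum model of toluene at B3LYP-D3(BJ)/def2-SVP, in electronic energy, moves the barrier, counted from the separated molecules, by 0.0 kcal/mol, which counts as about the same.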